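What becomes of this nitrile imine in this step, and which bonds change?

Start with the groups in the step as drawn, `C[Si](C)(C)/[C:2](=[C:9](\C)[N-:6][N+:8]#[C:4]C)[CH3:10]>>C[Si](C)(C)[C:2](/[C:9](C)=[N:6]\[N:8]=[CH:4]\C)=[CH2:10]`: a methyl group sits on the nitrile carbon C4, and the vinyl carbon C2 carries a methyl group, C10, and a trimethylsilyl group. As drawn, from left to right, this step is a [1,6] shift of hydrogen from a methyl group, cis to the dipole on the far carbon of the vinyl group, to the nitrile carbon of an N-vinyl nitrile imine, giving an azine. This shift is one of two rival steps of this nitrile imine, and this calculation does not show it to beat the other, ring closure to a 4H-pyrazole.

On the left stands the nitrile imine, a molecule with no net charge that is drawn with two formal charges, positive on N8 and negative on N6. Its N8-C4 bond is drawn triple, and its C2-C9 bond is the vinyl double bond. The atoms C10, C2, C9, N6, N8 and C4 make up an open chain of six atoms, with C10 at one end and C4 at the other. On the right stands the azine, drawn with no formal charge on any atom. H10-C4 is the new bond on the product side, and H10-C10 is gone from it. C4 there is a carbon bearing the former H10, and N8-C4 is drawn double. C10 has become a methylene end, as C10-C2 rises to a double bond. C2-C9 drops to a single bond, and C9-N6 rises to a double bond. The azine's two carbon-nitrogen double bonds, C9-N6 and N8-C4, are joined through N8-N6.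

Everything here is at B3LYP-D3(BJ)/def2-SVP in the gas phase, the geometries and harmonic frequencies too; throughout this class one molecule becomes another; a reaction energy here is the product side's energy less the reactant side's, taken between the reactant and the product, each at its lowest located minimum; the free energies refer to 298.15 K and to ideal gases at 1 atm each; by the entropy term is meant minus the temperature times the step's change of entropy: plus where entropy falls, minus where it rises. For this step the calculation gives a reaction energy of -23.5 kcal/mol in electronic energy and of -23.0 kcal/mol in free energy: its correction is +0.5 kcal/mol. +0.7 kcal/mol is the entropy term by itself: with the count of molecules unchanged, translation carries over and rotation nearly so; beside the entropy term stands -0.2 kcal/mol of zero-point energy and thermal enthalpy. Leaving the class aside and counting all 17,607 computed steps in which one molecule becomes another, none larger than 26 non-hydrogen atoms, the corrections have +0.1 kcal/mol as their median, and four in five of them lie from -1.6 kcal/mol to +3.1 kcal/mol; so the rule by the count of molecules reads, for a step of no known class: its electronic reaction energy unchanged, with 3.0 kcal/mol as the margin. Among 99 counted steps of this class the median correction is +1.4 kcal/mol; +0.6 kcal/mol to +2.5 kcal/mol holds four in five; this step's own correction lies under that range. To estimate the reaction energy in free energy of a further step of this class, add 1.4 kcal/mol to its electronic reaction energy and allow a margin of 1.1 kcal/mol (that range's widest reach from the median: at least four in five of the counted corrections are inside that margin); the margins told here describe the correction's spread, not the reaction energy's accuracy; a class whose margin is over half of its median (1.1 kcal/mol on 1.4 kcal/mol) settles the correction's sign in four cases of five and leaves its size between +0.6 kcal/mol and +2.5 kcal/mol: the sign carries over, the amount does not. This step by the count of molecules: -23.5 kcal/mol unchanged, against -23.0 kcal/mol from the calculation, a gap of 0.5 kcal/mol, inside the count's margin of 3.0 kcal/mol. The class's rule on this step: -23.5 kcal/mol plus 1.4 kcal/mol gives -22.1 kcal/mol, which lies 0.9 kcal/mol from the computed -23.0 kcal/mol, inside the class's margin of 1.1 kcal/mol; here the rule by the count of molecules comes nearer; since the class's margin is the longer side of the class's range, a step beyond the end nearer the median can still lie inside that margin. With the geometries unchanged, a better level, ωB97M-V/def2-TZVP, gives this step an electronic reaction energy of -31.9 kcal/mol.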